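`O=[C:4]1[C@H:10]2[CH:2]=[C:7](Cl)[C@@H:5]([O:3]1)[CH:8]=[C:9]2c1cccs1`

On the left of the arrow, the reacting carbons C10 and C5 are the two bridgeheads of a bicyclic molecule, each with one hydrogen, and the carbonyl carbon C4 and the ring oxygen O3 form the bridge that links them: `O=[C:4]1[C@H:10]2[CH:2]=[C:7](Cl)[C@@H:5]([O:3]1)[CH:8]=[C:9]2c1cccs1>>O=[C:4]=[O:3].Cl[c:7]1[cH:2][cH:10][c:9](-c2cccs2)[cH:8][cH:5]1`.

As drawn, from left to right, this step is a retro-Diels-Alder loss of carbon dioxide from the bicyclic adduct of a 2-pyrone and an alkyne.

What lies next to these bridgeheads? C10 is bonded to the carbonyl carbon C4, and C5 to the ring oxygen O3; C4 and O3 make up a cyclic ester, with the second oxygen as the carbonyl oxygen on C4. Two further bridges, each a carbon-carbon double bond, join C10 and C5. In one, C2 carries a hydrogen and stands on C10, while C7 carries chlorine and stands on C5. In the other, C9 carries a thiophene ring and stands on C10, while C8 carries a hydrogen and stands on C5.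

What stands on the right of the arrow? One product is carbon dioxide, made of C4, O3 and the carbonyl oxygen. The other is a benzene ring running C7, C2, C10, C9, C8, C5, with chlorine on C7 and the thiophene on C9, para to each other. The thiophene is attached through a carbon next to its sulfur.

Which bonds are gone? Two bonds break: C10-C4 and C5-O3.

Which bonds are new? No two atoms that are apart on the left are joined on the right. O3-C4 rises to a double bond. C10-C2, C10-C9, C7-C5 and C5-C8, single on the left, gain double-bond character as bonds of the benzene ring. C2-C7 and C9-C8, drawn double on the left, are bonds of that ring on the right.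

A reaction energy is the difference between the separate, relaxed molecules of the two sides; one set of geometries, optimised at B3LYP-D3(BJ)/def2-SVP, serves both levels; the energies are electronic, in the gas phase.

The reaction energy of this step is -47.0 kcal/mol at B3LYP-D3(BJ)/def2-SVP, -44.0 kcal/mol at ωB97M-V/def2-TZVP; that is a shift of +3.0 kcal/mol.

Within the class, over 367 counted steps, the shift has a median of +3.6 kcal/mol, eight of ten from +3.0 kcal/mol to +4.4 kcal/mol; this step is among those counted and lies at the lower end of that span.

For a further step of this class, the class's rule gives its reaction energy at ωB97M-V/def2-TZVP as the one at B3LYP-D3(BJ)/def2-SVP plus 3.6 kcal/mol, allowing 0.8 kcal/mol, that span's farthest reach from its median; the margin tells how well the one level can stand in for the other in this class, not how accurate either is.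

Worked on this step, -47.0 kcal/mol plus 3.6 kcal/mol makes -43.4 kcal/mol, where ωB97M-V/def2-TZVP gives -44.0 kcal/mol, a gap of 0.6 kcal/mol, inside the margin.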